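Exam question: how high is the barrier of the reaction `Cl[C:8]#[N+:6][O-:2].COC(=O)[C:5](NC(C)=O)=[CH2:3]>>COC(=O)[C@@:5]1(NC(C)=O)[C:8](Cl)=[N:6][O:2][CH2:3]1`, and what does the quoted number depend on?

In the first molecule, C8 carries a chlorine atom and is triply bonded to N6. N6 carries O2, with a formal positive charge on N6 and a formal negative charge on O2. In the second molecule, C5 carries the ester group and an acetamido group and is doubly bonded to C3, a methylene end. Two bonds form, C8-C5 and O2-C3, and they close a ring of five atoms: C5, C8, N6, O2 and C3. C5-C3 drops to a single bond. C8-N6 is drawn as a double bond in the product.

The step drawn here, read from left to right, is a 1,3-dipolar cycloaddition of a nitrile oxide to an alkene.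

How high is the saddle point, which kind of energy is being quoted, and from which zero is it counted?

The setting, unless another is named: electronic energy, ωB97M-V/def2-TZVP//B3LYP-D3(BJ)/def2-SVP, the gas phase, with a barrier measured from the separated molecules.

The calculation finds an 11.6 kcal/mol barrier above the separated molecules, in electronic energy at ωB97M-V/def2-TZVP//B3LYP-D3(BJ)/def2-SVP in the gas phase. Zero-point energy is the next term, and the step then has a 12.0 kcal/mol barrier above the separated molecules, in electronic energy with zero-point energy at ωB97M-V/def2-TZVP//B3LYP-D3(BJ)/def2-SVP in the gas phase.

The enthalpy of activation is the difference in enthalpy between the transition state and the starting point of the count, that is, the electronic energy difference with the zero-point energy, the thermal energy and the pressure-volume work added.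

Here the step shows an 11.3 kcal/mol barrier above the separated molecules, in enthalpy at ωB97M-V/def2-TZVP//B3LYP-D3(BJ)/def2-SVP in the gas phase. Free energy comes next, with a 25.1 kcal/mol barrier above the separated molecules, in free energy (harmonic, 1 atm) at ωB97M-V/def2-TZVP//B3LYP-D3(BJ)/def2-SVP in the gas phase. Seen as a shift, at B3LYP-D3(BJ)/def2-SVP in the gas phase, free energy (harmonic, 1 atm) in place of electronic energy raises the barrier, counted from the separated molecules, by 13.5 kcal/mol. The treatment of the low modes brings a 24.9 kcal/mol barrier above the separated molecules, in free energy (low modes after Grimme, 1 atm) at ωB97M-V/def2-TZVP//B3LYP-D3(BJ)/def2-SVP in the gas phase. A change of standard state leaves a 23.0 kcal/mol barrier above the separated molecules, in free energy (low modes after Grimme, 1 M) at ωB97M-V/def2-TZVP//B3LYP-D3(BJ)/def2-SVP in the gas phase. The same change with harmonic modes gives a 23.2 kcal/mol barrier above the separated molecules, in free energy (harmonic, 1 M) at ωB97M-V/def2-TZVP//B3LYP-D3(BJ)/def2-SVP in the gas phase.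

From where is the barrier counted? The separated molecules are one zero, and the minimum at the reactant end of the path is the other. This second zero gives a 17.0 kcal/mol barrier above the complex of the two partners, in electronic energy at ωB97M-V/def2-TZVP//B3LYP-D3(BJ)/def2-SVP in the gas phase. The calculation also places the saddle point at an 18.0 kcal/mol barrier above the complex of the two partners, in free energy (low modes after Grimme, 1 M) at ωB97M-V/def2-TZVP//B3LYP-D3(BJ)/def2-SVP in the gas phase.

How far apart do the two zeros lie? Counted from the complex of the two partners the barrier in electronic energy at B3LYP-D3(BJ)/def2-SVP in the gas phase is 7.9 kcal/mol higher than counted from the separated molecules. Keep basis-set superposition in mind: with a double-zeta basis, partners that sit close use each other's basis functions, so the complex and the saddle point both come out a few kcal/mol too low relative to the separated molecules.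

Where does the step lead? The step has a -47.1 kcal/mol reaction energy between the minima at the two ends of the path, in electronic energy at ωB97M-V/def2-TZVP//B3LYP-D3(BJ)/def2-SVP in the gas phase. The path also shows a -36.3 kcal/mol reaction energy between the minima at the two ends of the path, in electronic energy at B3LYP-D3(BJ)/def2-SVP in the gas phase.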